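To the forecaster, the central carbon of the ketene was the electrophilic site that the aldehyde oxygen would attack. Partner A is `O=[C:2]=[CH:8]Br`, which bears C2 and C8, and partner B is `[O:4]=[CH:5]C(F)F`, which bears O4 and C5. Partner A carries its bromine on C8, and C2 stands between C8 and the ketene oxygen. Partner B has its difluoromethyl group on C5, and C5 is double-bonded to O4. C8-C5 forms and C2-O4 forms, and these two new bonds join the partners. C8-C2 drops to a single bond, and C5-O4 drops to a single bond. The product has a four-membered ring, with the bromine on one ring carbon and the difluoromethyl group on the next.

The forecaster expected the bromine on C8 to make C2 more electrophilic, and it reasoned that the bromine would also leave C8 a weaker nucleophile. It expected the difluoromethyl group on C5 to make O4 a poorer nucleophile toward C2, and it expected the same group to make C5 a better electrophile toward C8. The forecaster concluded that both partners would be electron-poor. The forecaster reasoned that two such partners would push the barrier up. The forecaster pictured C2-O4 as partly formed at the saddle point, and it pictured C8-C5 as barely begun. The forecaster concluded that the transition state would be early, because the second bond would still be far from its final length.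

Now to the calculation. Energies are given in electronic energy at B3LYP-D3(BJ)/def2-TZVP//B3LYP-D3(BJ)/def2-SVP in the gas phase, unless something else is named, and a barrier is counted from the complex of the two partners. The path runs in one stage, and its saddle point carries a single imaginary frequency of 434i cm-1. One way of counting the climb gives a 14.5 kcal/mol barrier in electronic energy above the separated molecules at B3LYP-D3(BJ)/def2-SVP in the gas phase. The main figure for this step is a 20.9 kcal/mol barrier in electronic energy above the complex of the two partners at B3LYP-D3(BJ)/def2-TZVP//B3LYP-D3(BJ)/def2-SVP in the gas phase. The blind forecast of 28.0 kcal/mol for the barrier in electronic energy above the complex of the two partners at B3LYP-D3(BJ)/def2-TZVP//B3LYP-D3(BJ)/def2-SVP in the gas phase came out 7.1 kcal/mol too high. Beyond the saddle point the path ends at the ring, with a -28.6 kcal/mol reaction energy in electronic energy between the minima at the two ends of the path at B3LYP-D3(BJ)/def2-TZVP//B3LYP-D3(BJ)/def2-SVP in the gas phase.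

Where does the cost of reaching the saddle point lie? Each partner has to bend away from its relaxed shape, and the electronic distortion energy of partner B at B3LYP-D3(BJ)/def2-SVP in the gas phase, 6.3 kcal/mol, is smaller than that of partner A, 15.2 kcal/mol. Set against that bending stands an electronic interaction energy of -7.1 kcal/mol between the two distorted partners at the transition state at B3LYP-D3(BJ)/def2-SVP in the gas phase.

The frontier orbitals come next. On one side of the pairing the calculation sets the HOMO of partner A at -6.5 eV at B3LYP-D3(BJ)/def2-SVP beside the LUMO of partner B at -1.9 eV at B3LYP-D3(BJ)/def2-SVP. On the other side it sets the HOMO of partner B at -7.9 eV at B3LYP-D3(BJ)/def2-SVP beside the LUMO of partner A at -2.3 eV at B3LYP-D3(BJ)/def2-SVP. Read across the two partners, the gap from the HOMO of partner B to the LUMO of partner A at B3LYP-D3(BJ)/def2-SVP, 5.6 eV, is larger than the gap from the HOMO of partner A to the LUMO of partner B at B3LYP-D3(BJ)/def2-SVP, 4.6 eV.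

Then the geometry, which is what a chemist drawing this ring wants to see. The optimised saddle point has a C8-C5 distance of 2.18 Å at the transition state. The forecast of 2.45 Å for C8-C5 came out 0.27 Å too long. For comparison, the finished ring has a C8-C5 distance of 1.54 Å at the product end of the path.

The other new bond comes next, the one between the ketene carbon and the aldehyde oxygen. Here the saddle point shows a C2-O4 distance of 1.96 Å at the transition state. The forecast of 1.85 Å for C2-O4 came out 0.11 Å too short, which counts as a hit. In the finished ring this bond stands at a C2-O4 distance of 1.37 Å at the product end of the path.

The motion over the saddle point can be split between the two new bonds. C8-C5 makes up 31% of the stretching of the two forming bonds in the imaginary mode, and C2-O4 makes up 69% of the stretching of the two forming bonds in the imaginary mode.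

Lengths tell one part of the story, and electron counts tell another. The charges are IAO charges and the bond orders are of Wiberg's kind, in the IAO basis, at B3LYP-D3(BJ)/def2-SVP. Between the partners, partner A has given up 0.09 e of charge at the transition state, and partner B has taken up 0.09 e of charge at the transition state. Atom by atom, the calculation sets -0.35 e on O4 at the reactant end of the path beside -0.42 e on O4 at the transition state. At the carbon end of the ketene, the pair is -0.42 e on C8 at the reactant end of the path and -0.37 e on C8 at the transition state.

What about the bonds themselves at the saddle point? The bond order of C8-C5 at the transition state, 0.32, and that of C2-O4, 0.30, are about the same. The two bonds that were double in the drawn partners stand at a bond order of 1.36 for C8-C2 at the transition state and a bond order of 1.48 for C5-O4.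

How far along the road to the ring is this structure? C8-C5 stands at 32% of its change in bond order, and C2-O4 stands at 28% of its change in bond order. On average the two forming bonds stand at 30% of their change in bond order. The blind forecast that the transition state would be early holds: the saddle point is early.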